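`COc1ccccc1-[n:9]1[n:8][c:4](C)[o:5][c:1]1=O`

An ortho-methoxyphenyl group sits on N9 and a methyl group on C4 of the five-membered ring in the step `COc1ccccc1-[n:9]1[n:8][c:4](C)[o:5][c:1]1=O>>COc1ccccc1[N-:9][N+:8]#[C:4]C.O=[C:1]=[O:5]`, and C1 carries a carbonyl oxygen. As drawn, from left to right, this step is a loss of carbon dioxide from a 1,3,4-oxadiazol-2(3H)-one to a nitrile imine.

The reactant `COc1ccccc1-[n:9]1[n:8][c:4](C)[o:5][c:1]1=O` is a neutral heterocycle with no formal charge on any atom. Its ring runs from N9 through N8, C4, O5 and C1 back to N9, and so holds three heteroatoms and two carbons. The methoxy group stands on the phenyl carbon next to the one bonded to N9, and it lies outside the set of labelled atoms. The methyl group is attached at C4, one of the labelled atoms, and carries no label itself.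

Two ring bonds break: C4-O5 and N9-C1. Cutting them frees the fragment made of C1, O5 and the carbonyl oxygen as carbon dioxide `O=[C:1]=[O:5]`, in which C1-O5 rises to a double bond. The open chain of N9, N8 and C4 is the nitrile imine `C[C:4]#[N+:8][N-:9]c1ccccc1OC`. There C4-N8, a double bond in the Kekulé form of the ring, is drawn as a triple bond, N8 bears a formal positive charge and N9 a formal negative charge. These two charges cancel, and the nitrile imine is neutral overall. C4 keeps its methyl group and N9 its aryl group. One molecule on the left gives two on the right.

Geometries from B3LYP-D3(BJ)/def2-SVP; on them electronic energies in the gas phase, barriers from the reactant at its lowest located minimum. Between B3LYP-D3(BJ)/def2-SVP and ωB97M-V/def2-TZVP this step's barrier moves by +5.8 kcal/mol: from 52.2 kcal/mol to 58.0 kcal/mol. The 82 steps of its class computed alike show +5.6 kcal/mol in the median for that change, eight of ten between +5.0 kcal/mol and +6.7 kcal/mol: this step lies inside that span. For a next step of this class computed alike: add the class's median to the barrier at B3LYP-D3(BJ)/def2-SVP and allow for 1.1 kcal/mol: in eight of ten or more of these steps the sum lay that near the barrier at ωB97M-V/def2-TZVP. For this step the sum is 57.8 kcal/mol and the barrier at ωB97M-V/def2-TZVP 58.0 kcal/mol: 0.2 kcal/mol apart, within the allowance; with nothing added the two barriers lie 5.8 kcal/mol apart; this step is one of the 82 steps counted.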